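`CCCC[C:4]#[CH:9].C[BH:6]C`

Which bonds does this step make and break between its two molecules, and at which atoms? A butyl chain sits on C4 of the alkyne and a hydrogen on C9, while B6 of the borane carries two methyl groups and H6: `CCCC[C:4]#[CH:9].C[BH:6]C>>CCCC[C:4](=[CH2:9])[B:6](C)C`. The step drawn here, read from left to right, is a hydroboration of an alkyne by a free monomeric borane, boron and hydrogen adding to one side over four centres. The left side holds a terminal alkyne, with its triple bond C4-C9 at the end of the chain, and dimethylborane. The right side holds one molecule, an alkenylborane. Two bonds are new there, C4-B6 and C9-H6. B6-H6 is gone: H6 passes from B6 to C9. C4-C9 is drawn as a double bond on the product side. C4, the carbon with the chain, carries the boron, and C9 is a methylene end with two hydrogens. B6 is bound to three carbons in the product. One set of geometries, optimised at B3LYP-D3(BJ)/def2-SVP, serves both levels; a reaction energy is the difference between the separate, relaxed molecules of the two sides; all energies are electronic energies in the gas phase. At B3LYP/def2-SVP this step's reaction energy is -44.0 kcal/mol; at B3LYP-D3(BJ)/def2-SVP it is -50.7 kcal/mol: a shift of -6.7 kcal/mol. Within the class, over 104 counted steps, the median shift is -5.3 kcal/mol and eight of ten fall between -8.0 kcal/mol and -4.2 kcal/mol; this step, one of those counted, lies inside that span. As to a further step of the class, take 5.3 kcal/mol off its reaction energy at B3LYP/def2-SVP to estimate the one at B3LYP-D3(BJ)/def2-SVP, allowing 2.7 kcal/mol (how far the span above reaches from its median); what the margin covers is the shift's spread among the counted steps, not the error of either level. For this step the rule yields -44.0 kcal/mol less 5.3 kcal/mol, that is -49.3 kcal/mol; the calculation at B3LYP-D3(BJ)/def2-SVP has -50.7 kcal/mol, 1.4 kcal/mol away, inside the margin.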